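Which bonds have to be made and broken between the labelled atoms can be read from the reaction as drawn, `O=C/[CH:9]=[CH:3]/[CH:1]=[CH:6]\[CH:10]=[C:8]=[O:2]>>O=C[C@@H:9]1[C:8](=[O:2])[CH:10]=[CH:6][CH:1]=[CH:3]1`. The step drawn here, read from left to right, is a six-electron ring closure of a dienylketene to a cyclohexa-2,4-dienone. The reactant is an open chain. C8 is the central carbon of its ketene unit, double-bonded to O2 and to C10, and the chain runs on through C6, C1 and C3 to C9, which carries one hydrogen and a formyl group. The product is a six-membered ring of C8, C10, C6, C1, C3 and C9, with C8 as its ketone carbon. One new bond, C8-C9, closes that ring, and no link between two atoms is gone from the product side. C3-C9, C6-C1 and C8-C10 each drop to a single bond, while C10-C6 and C1-C3 each rise to a double bond. In the product C9 is a stereocentre bearing hydrogen, the formyl group outside the ring, C3 and C8. C8 bears no hydrogen on either side. A reaction energy is the difference between the minima at the two ends of the path; electronic energies in the gas phase are used throughout; one set of geometries, optimised at B3LYP-D3(BJ)/def2-SVP, serves both levels. This step's reaction energy reads -23.4 kcal/mol at B3LYP-D3(BJ)/def2-SVP and -20.8 kcal/mol at B3LYP-D3(BJ)/def2-TZVP, a shift of +2.6 kcal/mol. For this class (67 counted steps), the shift has its median at +2.7 kcal/mol; +2.2 kcal/mol to +3.1 kcal/mol holds eight of ten; this step is among those counted and lies inside that span. On a further step of the class, its reaction energy at B3LYP-D3(BJ)/def2-SVP plus 2.7 kcal/mol stands for the one at B3LYP-D3(BJ)/def2-TZVP, usually to within 0.5 kcal/mol (how far the span above reaches from its median); the margin tells how well the one level can stand in for the other in this class, not how accurate either is. Applied to this step, the rule turns -23.4 kcal/mol into -20.7 kcal/mol (plus 2.7 kcal/mol), against -20.8 kcal/mol at B3LYP-D3(BJ)/def2-TZVP; the difference, 0.1 kcal/mol, is inside the margin.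

How often such an estimate holds was counted on some computed cases of the class; for further cases it may hold less often.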